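`[CH2:4]=[S+:8][O-:2].C/[CH:1]=[CH:5]\CO>>C[C@@H:1]1[O:2][S:8][CH2:4][C@@H:5]1CO`

`[CH2:4]=[S+:8][O-:2].C/[CH:1]=[CH:5]\c1cccnc1>>C[C@H:1]1[O:2][S:8][CH2:4][C@H:5]1c1cccnc1`

The pair shown is made of two reactions of a single class: each time, from left to right as drawn, a 1,3-dipolar cycloaddition of a sulfine (a thiocarbonyl oxide) to an alkene.

A single group separates the two drawings: where the hydroxymethyl member has a hydroxymethyl group on C5, the 3-pyridyl member has a 3-pyridyl ring. On the left-hand side of each reaction stand two molecules. One is the sulfine, with a double bond between C4 and S8, O2 bonded to S8, a positive formal charge on S8 and a negative one on O2. The other is an alkene with a double bond between C1 and C5 and a methyl group on C1. On the right-hand side stands one uncharged molecule, a five-membered ring of C1, O2, S8, C4 and C5. Two bonds are new there, in both members: C4-C5 and O2-C1. C4-S8 drops to a single bond, C5-C1 drops to a single bond, and the two formal charges are gone. The changed group stands directly on C5, an atom whose bonds change: on an alkene carbon at the left, on a ring carbon at the right. In the hydroxymethyl member its oxygen lies one bond from the carbon bonded to C5; in the 3-pyridyl member its nitrogen lies two bonds from that carbon.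

Lower means further towards the negative; at 1.0 kcal/mol or less apart, two reaction energies are too close to call; structures are not part of the comparison: reactants and products are those optimised at B3LYP-D3(BJ)/def2-SVP for both levels; both reaction energies are defined alike: the difference between the separate, relaxed molecules of the two sides, with the left-hand side subtracted; the reaction energies compared are electronic ones, for the gas phase.

At B3LYP-D3(BJ)/def2-SVP the reaction energy of the hydroxymethyl member is -47.6 kcal/mol and that of the 3-pyridyl member -46.8 kcal/mol: a difference of 0.8 kcal/mol, too close to call.

At B3LYP-D3(BJ)/def2-TZVP the hydroxymethyl member shows a reaction energy of -30.8 kcal/mol, the 3-pyridyl member one of -29.2 kcal/mol; the difference comes to 1.6 kcal/mol, and the lower value belongs to the hydroxymethyl member.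

Subtracting the hydroxymethyl member's reaction energy from the 3-pyridyl member's gives the energy of a formal exchange: the 3-pyridyl member's reaction forwards, the hydroxymethyl member's backwards.

From B3LYP-D3(BJ)/def2-SVP to B3LYP-D3(BJ)/def2-TZVP, +16.8 kcal/mol is the shift of the hydroxymethyl member's reaction energy and +17.6 kcal/mol that of the 3-pyridyl member's; the difference was +0.8 kcal/mol and becomes +1.6 kcal/mol: a change of 0.8 kcal/mol.

The count for this class covers 495 pairs built from 378 reactions: 0.6 kcal/mol is the median size of a difference's change, 18.3 kcal/mol that of a reaction energy's shift; in eight pairs out of ten the change is 1.5 kcal/mol or less; 384 pairs can be ranked at B3LYP-D3(BJ)/def2-SVP, and at B3LYP-D3(BJ)/def2-TZVP the ranking is unchanged in 339, reversed in 2 and lost, as too close, in 43; this pair is one of the pairs counted for the class.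

For a pair of the class that was not counted, take the difference as it stands at B3LYP-D3(BJ)/def2-SVP and use that value at B3LYP-D3(BJ)/def2-TZVP: eight pairs out of ten stay within 1.5 kcal/mol; the lower member stays the lower in 339 of 384 pairs that can be ranked; one reaction energy alone shifts by 18.3 kcal/mol in the median, at least double the 0.6 kcal/mol of a difference; whether either level is right in itself, these counts do not say.

Carried over unchanged, this pair's difference would be off by 0.8 kcal/mol, within the 1.5 kcal/mol allowed; at B3LYP-D3(BJ)/def2-SVP no lower member can be named, while at B3LYP-D3(BJ)/def2-TZVP the hydroxymethyl member lies lower.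

How often such an estimate holds was counted on some computed cases of the class; for further cases it may hold less often.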